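Note to self: keep the labels straight on this one. The step as drawn is `FC(F)(F)[C:1]([CH:8]=[CH2:4])=[CH2:3].CC(=O)OC[CH:2]=[O:6]>>CC(=O)OC[C@@H:2]1[CH2:3][C:1](C(F)(F)F)=[CH:8][CH2:4][O:6]1`. On the four-carbon partner, C1 carries the trifluoromethyl group and C8 carries a hydrogen, while the two ends, C3 and C4, are bare methylene carbons. On the other partner, C2 is the aldehyde carbon, its neighbour O6 is the carbonyl oxygen, and the acetoxymethyl group hangs on C2. As drawn, from left to right, this step is a hetero-Diels-Alder reaction of a diene with a heterodienophile.

Bond bookkeeping: two bonds form, C3-C2 and C4-O6. C1-C8 rises to a double bond. C3-C1 and C8-C4 drop to single bonds, and C2-O6 drops to a single bond as well. That leaves `CC(=O)OC[C@@H]1CC(C(F)(F)F)=CCO1`, with a six-membered ring holding one oxygen.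

What would one guess from the structures alone? The forecaster reasoned that the trifluoromethyl group would pull electron density out of the diene. It thought that an electron-poor aldehyde carbonyl would want an electron-rich partner, and that this diene would fall short of that. The forecaster argued that the side chain would make the carbonyl a little more electrophilic but would do nothing to raise the diene. With no Lewis acid around, neither partner should be activated for the other. The forecaster judged that an unactivated carbonyl would be sluggish toward a simple diene, so this pair should be slow too.

For the energy of the whole step, the forecaster reasoned that two pi bonds would become two sigma bonds, and that one of them would be a strong carbon-oxygen single bond. It expected the lost conjugation of the diene to count against that. It also expected the strong carbonyl pi bond to keep the gain in check.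

Now the calculation. Here the level is ωB97M-V/def2-TZVP//B3LYP-D3(BJ)/def2-SVP in the gas phase, energies are told in electronic energy and a barrier is measured from the separated molecules, save where something else is named. The path computed for this step runs through the exo saddle point, though the endo one is lower in energy. For the climb to the saddle point, the calculation finds a barrier of 24.9 kcal/mol at ωB97M-V/def2-TZVP//B3LYP-D3(BJ)/def2-SVP in the gas phase, in electronic energy, above the separated molecules. The blind forecast of 31.0 kcal/mol for the barrier in electronic energy above the separated molecules at ωB97M-V/def2-TZVP//B3LYP-D3(BJ)/def2-SVP in the gas phase proved 6.1 kcal/mol too high.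

Next, the other levels. Level after level on the same structures (the saddle point and the minima on both sides, from B3LYP-D3(BJ)/def2-SVP), the barrier in electronic energy above the separated molecules in the gas phase reads 18.5 kcal/mol at B3LYP-D3(BJ)/def2-SVP, 25.1 kcal/mol at M06-2X/def2-TZVP, 17.0 kcal/mol at PBE0-D3(BJ)/def2-SVP, 22.4 kcal/mol at ωB97X-D/def2-SVP and 24.9 kcal/mol at ωB97M-V/def2-TZVP. Shift by shift, set against B3LYP-D3(BJ)/def2-SVP, M06-2X/def2-TZVP//B3LYP-D3(BJ)/def2-SVP raises the barrier, counted from the separated molecules, by 6.6 kcal/mol; both barriers are in electronic energy in the gas phase. Then, set against B3LYP-D3(BJ)/def2-SVP, PBE0-D3(BJ)/def2-SVP//B3LYP-D3(BJ)/def2-SVP lowers the barrier, counted from the separated molecules, by 1.5 kcal/mol; both barriers are in electronic energy in the gas phase. And for the last one, set against B3LYP-D3(BJ)/def2-SVP, ωB97X-D/def2-SVP//B3LYP-D3(BJ)/def2-SVP raises the barrier, counted from the separated molecules, by 3.9 kcal/mol; both barriers are in electronic energy in the gas phase.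

Last, where the step leads. The path ends with a -27.3 kcal/mol reaction energy at ωB97M-V/def2-TZVP//B3LYP-D3(BJ)/def2-SVP in the gas phase, in electronic energy, between the minima at the two ends of the path. The geometry's own level has a -25.0 kcal/mol reaction energy at B3LYP-D3(BJ)/def2-SVP in the gas phase, in electronic energy, between the minima at the two ends of the path. The separated species show a -31.6 kcal/mol reaction energy at ωB97M-V/def2-TZVP//B3LYP-D3(BJ)/def2-SVP in the gas phase, in electronic energy, between the separate, relaxed molecules of the two sides. The blind forecast of -18.0 kcal/mol for the reaction energy in electronic energy between the separate, relaxed molecules of the two sides at ωB97M-V/def2-TZVP//B3LYP-D3(BJ)/def2-SVP in the gas phase proved 13.6 kcal/mol too high.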